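`Fc1ccccc1[C:3]1=[C:6](F)[C:8](=[O:10])[C:4](=[O:7])[O:9]1`

The reacting carbon C4 is a carbonyl carbon of a five-membered ring. It carries the oxygen O7 and is bonded to the ring oxygen O9 and to C8, a neighbouring carbonyl carbon that carries O10. On its other side, O9 is bonded to C3, which bears a fluorophenyl group with its fluorine ortho to C3. C3 is double-bonded to C6, and C6 bears a fluorine atom and closes the ring through C8. The reaction as drawn is `Fc1ccccc1[C:3]1=[C:6](F)[C:8](=[O:10])[C:4](=[O:7])[O:9]1>>[O+:7]#[C-:4].Fc1ccccc1[C:3](=[O:9])[C:6](F)=[C:8]=[O:10]`. As drawn, from left to right, this step is a loss of carbon monoxide from a furan-2,3-dione to an alpha-oxoketene.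

Two bonds break, O9-C4 and C4-C8, and C4 departs with O7. O9-C3 rises to a double bond, C8-C6 rises to a double bond, C4-O7 rises to a triple bond, and C6-C3 drops to a single bond. The saddle point of this step and the minima on both sides were optimised at B3LYP-D3(BJ)/def2-SVP in gas phase. Every other level named here is a single point on those geometries. How high does the saddle point stand above the reactant? How far does that number differ from level to level? What energy separates the two sides of the reaction at each level?

Unless something else is named, barriers are counted from the reactant at its lowest located minimum and given in electronic energy, in the gas phase, at B3LYP-D3(BJ)/def2-SVP. Each single point has its shift against the geometry's own level. Going from B3LYP-D3(BJ)/def2-SVP to B3LYP/6-31G(d)//B3LYP-D3(BJ)/def2-SVP, in electronic energy in the gas phase, moves the barrier, counted from the reactant at its lowest located minimum, by 1.0 kcal/mol: the two values count as about the same. Next, going from B3LYP-D3(BJ)/def2-SVP to M06-2X/def2-TZVP//B3LYP-D3(BJ)/def2-SVP, in electronic energy in the gas phase, moves the barrier, counted from the reactant at its lowest located minimum, by 0.7 kcal/mol: the two values count as about the same. Then, going from B3LYP-D3(BJ)/def2-SVP to PBE0-D3(BJ)/def2-SVP//B3LYP-D3(BJ)/def2-SVP, in electronic energy in the gas phase, raises the barrier, counted from the reactant at its lowest located minimum, by 7.7 kcal/mol. Finally, going from B3LYP-D3(BJ)/def2-SVP to ωB97X-D/def2-SVP//B3LYP-D3(BJ)/def2-SVP, in electronic energy in the gas phase, raises the barrier, counted from the reactant at its lowest located minimum, by 4.3 kcal/mol.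

The barriers themselves come in the same order. The reference for these shifts is the computed value, a 34.2 kcal/mol barrier at B3LYP-D3(BJ)/def2-SVP in the gas phase, in electronic energy, above the reactant at its lowest located minimum. The first single point gives a 33.2 kcal/mol barrier at B3LYP/6-31G(d)//B3LYP-D3(BJ)/def2-SVP in the gas phase, in electronic energy, above the reactant at its lowest located minimum. The second gives a 33.5 kcal/mol barrier at M06-2X/def2-TZVP//B3LYP-D3(BJ)/def2-SVP in the gas phase, in electronic energy, above the reactant at its lowest located minimum. The third gives a 41.9 kcal/mol barrier at PBE0-D3(BJ)/def2-SVP//B3LYP-D3(BJ)/def2-SVP in the gas phase, in electronic energy, above the reactant at its lowest located minimum. The fourth gives a 38.5 kcal/mol barrier at ωB97X-D/def2-SVP//B3LYP-D3(BJ)/def2-SVP in the gas phase, in electronic energy, above the reactant at its lowest located minimum.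

Now the two sides of the reaction: the ring on the left, carbon monoxide and the alpha-oxoketene on the right. The reference here is a 30.5 kcal/mol reaction energy at B3LYP-D3(BJ)/def2-SVP in the gas phase, in electronic energy, between the separate, relaxed molecules of the two sides. The first single point gives a 27.3 kcal/mol reaction energy at B3LYP/6-31G(d)//B3LYP-D3(BJ)/def2-SVP in the gas phase, in electronic energy, between the separate, relaxed molecules of the two sides. The second gives a 23.3 kcal/mol reaction energy at M06-2X/def2-TZVP//B3LYP-D3(BJ)/def2-SVP in the gas phase, in electronic energy, between the separate, relaxed molecules of the two sides. The third gives a 38.8 kcal/mol reaction energy at PBE0-D3(BJ)/def2-SVP//B3LYP-D3(BJ)/def2-SVP in the gas phase, in electronic energy, between the separate, relaxed molecules of the two sides. The fourth gives a 30.7 kcal/mol reaction energy at ωB97X-D/def2-SVP//B3LYP-D3(BJ)/def2-SVP in the gas phase, in electronic energy, between the separate, relaxed molecules of the two sides.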